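`CC(=O)[C:3]#[N+:4][O-:9].FC(F)(F)[C:6]#[CH:8]`

What the drawn structures show at the reacting atoms is an acetyl group on C3, a trifluoromethyl group on C6 and a hydrogen on C8: `CC(=O)[C:3]#[N+:4][O-:9].FC(F)(F)[C:6]#[CH:8]>>CC(=O)[c:3]1[n:4][o:9][cH:8][c:6]1C(F)(F)F`. The step drawn here, read from left to right, is a 1,3-dipolar cycloaddition of a nitrile oxide to an alkyne.

Take the two molecules in turn. The first, `CC(=O)[C:3]#[N+:4][O-:9]`, has a chain of three atoms, C3, N4 and O9, with C3 triple-bonded to N4, a formal positive charge on N4 and a formal negative charge on O9. The other neighbour of C3 is the carbonyl carbon of the acetyl group, which also carries a methyl group and the carbonyl oxygen. The second molecule, `[CH:8]#[C:6]C(F)(F)F`, is a terminal alkyne. Its atoms C6 and C8 are joined by a triple bond; C6 holds the carbon with the three fluorines, and C8 holds the terminal hydrogen.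

Two new bonds form between the two molecules. C3-C6 forms, joining the carbon that bears the acetyl group to the carbon that bears the trifluoromethyl group. O9-C8 forms, joining the oxygen to the carbon that bears the hydrogen. Written with alternating bonds, the product ring has C3-N4 and C6-C8 as double bonds, so each of the two drops from a triple bond to a double bond. As drawn, N4 and O9 are joined on both sides of the arrow, and their formal charges are absent from the product.

The product, `CC(=O)[c:3]1[n:4][o:9][cH:8][c:6]1C(F)(F)F`, is an isoxazole, a five-membered ring running through C3, N4, O9, C8 and C6 and back to C3. The acetyl group stands on C3, the trifluoromethyl group on the neighbouring ring atom C6, and the hydrogen on C8, the ring carbon bonded to O9. N4 and O9 carry no substituent. At the saddle point the reacting atoms C3, N4, O9, C8 and C6 form a ring of five atoms, with C3-C6 and O9-C8 as its forming bonds.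

At B3LYP-D3(BJ)/def2-SVP in the gas phase: electronic energies, counted from the complex of the two partners; a bond's progress is the share made of its change in Wiberg bond order between the path's two ends. This step's barrier is 14.8 kcal/mol and its reaction energy -76.2 kcal/mol. The saddle point has C3-C6 at 2.33 Å (bond order 0.25) and O9-C8 at 2.18 Å (bond order 0.25). At the saddle point the two forming bonds have come 21% of their way on the mean; its class, 118 steps computed alike, has a median of 18%, with eight of ten from 16% to 20%: this step lies at the upper edge of that span, within a point of its end. These steps split at their median reaction energy, -76.2 kcal/mol: the more downhill half has its saddle points at a median of 17%, the other half at 19%: in this class the bonds have come less far at the saddle points of the more downhill steps; this step is of the more downhill half. Three classes, computed alike and ordered by their median reaction energies, each with that median and, behind it, the median of how far the bonds have come at its saddle points: this step's class, 118 steps: -76.2 kcal/mol, 18%; a retro-Diels-Alder loss of an alkene from a bicyclooctadiene to an arene, 43 steps: -10.3 kcal/mol, 50%; a loss of carbon dioxide from a 1,3,4-oxathiazol-2-one to a nitrile sulfide, 44 steps: +8.6 kcal/mol, 62%. Within 2 points of the median of this step's class: there lie eight of ten or more of its steps, and so much a next step of the class has to allow for; less far the more downhill that next step is.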